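Which bonds change when the diene `C=CC(=C)C` meets the thiocarbonyl compound `S=Cc1ccccc1`, and what does each reacting atom bear?

The ring of atoms in which the bonds change is that of the six reacting atoms at the saddle point of `C[C:4]([CH:5]=[CH2:3])=[CH2:9].c1ccc([CH:6]=[S:7])cc1>>C[C:4]1=[CH:5][CH2:3][S:7][C@H:6](c2ccccc2)[CH2:9]1`: C3, C5, C4, C9, C6 and S7. The step drawn here, read from left to right, is a hetero-Diels-Alder reaction of a diene with a thiocarbonyl compound.

In the diene, C3 and C9 are the two methylene ends, C5 bears one hydrogen and C4 bears the methyl group. In the thiocarbonyl compound, C6 bears a phenyl group and one hydrogen and is double-bonded to S7. Two bonds form: C9-C6 joins a methylene end to the thiocarbonyl carbon, and C3-S7 joins the other methylene end to sulfur. C6-S7 drops to a single bond, as do C9-C4 and C5-C3, while C4-C5 rises to a double bond. With phenyl as the reference group, the transition state is endo. The product `C[C:4]1=[CH:5][CH2:3][S:7][C@H:6](c2ccccc2)[CH2:9]1` has a new six-membered ring containing one sulfur atom. In it, S7 bears two carbons, and C6 is a stereocentre bearing phenyl, hydrogen, S7 and C9.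

One level throughout, B3LYP-D3(BJ)/def2-SVP, gas phase, geometries and harmonic frequencies included; in this class two molecules meet at the saddle point; each barrier is taken from the separated molecules. Zero-point energy is what a molecule's vibrations keep at absolute zero; a barrier takes in its change from starting point to saddle point. With zero-point energy the barrier of this step reads 4.2 kcal/mol, in electronic energy 3.1 kcal/mol: they differ by the correction, +1.1 kcal/mol. 148 of this class's steps give a median correction of +1.4 kcal/mol; their middle four fifths span +0.9 kcal/mol to +1.8 kcal/mol; the step told here lies inside that range. On a further step of the class add 1.4 kcal/mol to the electronic barrier and keep a margin of 0.5 kcal/mol: that held in at least four of five counted steps. Here: 4.5 kcal/mol by the sum, 4.2 kcal/mol by the calculation: 0.3 kcal/mol apart, inside the margin.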